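Notes to self, read the drawing before anything else: `C[N+:2](=[CH2:5])[CH2-:7].C[C:1]#[C:8]c1ccoc1>>C[N:2]1[CH2:5][C:1](C)=[C:8](c2ccoc2)[CH2:7]1`. In `[CH2:5]=[N+:2]([CH2-:7])C`, N2 carries a methyl group and the formal positive charge. Its two other neighbours are methylene ends: C5, drawn double to N2, and C7, drawn single to N2 with the formal negative charge. C5 and C7 each carry two hydrogens, on both sides of the arrow. In `C[C:1]#[C:8]c1ccoc1`, C1 and C8 share the triple bond; C1 carries a methyl group and C8 a furan ring. The step drawn here, read from left to right, is a 1,3-dipolar cycloaddition of an azomethine ylide to an alkyne.

Two bonds form: C5-C1 and C7-C8. So C5 goes to the methyl-bearing carbon and C7 to the furan-bearing carbon, and a five-membered ring closes. Going round the ring of `C[C:1]1=[C:8](c2ccoc2)[CH2:7][N:2](C)[CH2:5]1`, the atoms run N2, C5, C1, C8, C7 and back to N2. C5-N2 drops to a single bond. The triple bond between C1 and C8 stands as a double bond in the drawn ring, and N2 ends neutral with three single bonds, to its methyl group, C5 and C7. The furan ring and both methyl groups are drawn alike on the two sides.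

Housekeeping: bond orders are Wiberg bond orders in the IAO basis and charges are IAO charges. Also, unless something else is named, an energy here is an electronic energy at B3LYP-D3(BJ)/def2-SVP in the gas phase and a barrier is counted from the complex of the two partners.

Now the path, from the reactant end. The atoms to watch are C5 and C1, and C7 and C8. 1% into the stretch of the path in which the bonds change, the electronic energy at B3LYP-D3(BJ)/def2-SVP in the gas phase stands at 3.7 kcal/mol above the complex of the two partners; C5-C1 is 2.84 Å long (bond order 0.06), C7-C8 is 2.90 Å long (0.05).

Where does the transition state lie? The transition state is reached at 29% of the stretch of the path in which the bonds change.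

How high does it stand? The climb comes out as a 5.8 kcal/mol barrier in electronic energy above the complex of the two partners at B3LYP-D3(BJ)/def2-SVP in the gas phase. Right beside it stands a 6.7 kcal/mol barrier in electronic energy above the complex of the two partners at ωB97M-V/def2-TZVP//B3LYP-D3(BJ)/def2-SVP in the gas phase.

How far have the two forming bonds changed at the transition state? At the transition state the two forming bonds stand, on average, at 19% of their change in bond order; under 40% counts as early and over 60% as late, so it is early; the per cent of the stretch measures something else, the place on the way. The path has a single stage.

The next look goes to the same pairs of atoms: C5 with C1, C7 with C8. 98% into the stretch of the path in which the bonds change, the electronic energy at B3LYP-D3(BJ)/def2-SVP in the gas phase stands at 57.9 kcal/mol below the complex of the two partners; C5-C1 is 1.56 Å long (bond order 0.97), C7-C8 is 1.60 Å long (0.94). From the point at 98% of that stretch the energy has 19.2 kcal/mol yet to fall to the minimum at the product end of the path. The calculation gives a reaction energy of -77.1 kcal/mol in electronic energy between the minima at the two ends of the path at B3LYP-D3(BJ)/def2-SVP in the gas phase.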